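`[CH2:8]=[N+:4]=[N-:5].C/[CH:3]=[CH:9]/C>>C[C@H:3]1[CH2:8][N:4]=[N:5][C@@H:9]1C`

`[CH2:8]=[N+:4]=[N-:5].C/[CH:3]=[CH:9]/CO>>C[C@@H:3]1[CH2:8][N:4]=[N:5][C@H:9]1CO`

The pair shown is made of two reactions of a single class: from left to right as drawn, a 1,3-dipolar cycloaddition of a diazo compound to an alkene each time.

In both the methyl member and the hydroxymethyl member, the left-hand side holds the same diazo compound, with atoms C8, N4 and N5, beside an alkene whose double bond joins C3 and C9, and C3 carries a methyl group. The right-hand side of each is one molecule, with C3, C8, N4, N5 and C9 in a ring of five atoms. C8-C3 and N5-C9 are new bonds there. C8-N4 and C3-C9 each drop to a single bond, and no bond between labelled atoms is gone. The one group that is changed stands on C9: a methyl group in the methyl member, a hydroxymethyl group in the hydroxymethyl member. On the left-hand side it sits on an alkene carbon, on the right-hand side on the ring carbon bonded to N5 and C3, each time directly on an atom whose bonds change. The oxygen of the hydroxymethyl group stands one carbon away from C9.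

The same structures, those optimised at B3LYP-D3(BJ)/def2-SVP, are used at both levels; right-hand side less left-hand side, taken between the separate, relaxed molecules of the two sides: that is either member's reaction energy; the reaction energies compared are electronic ones, for the gas phase; lower means more negative or less positive, and a lower member is named only where the two differ by more than 1.0 kcal/mol. The methyl member has a reaction energy of -35.4 kcal/mol at M06-2X/def2-TZVP, the hydroxymethyl member one of -37.3 kcal/mol, so that the hydroxymethyl member lies 1.9 kcal/mol lower. At ωB97M-V/def2-TZVP, -38.8 kcal/mol is computed as the reaction energy of the methyl member, -40.8 kcal/mol as that of the hydroxymethyl member, so that the hydroxymethyl member lies 2.0 kcal/mol lower. The hydroxymethyl member's reaction energy less the methyl member's equals the energy of an exchange on paper, in which the hydroxymethyl member's reaction runs forwards and the methyl member's backwards. On going from M06-2X/def2-TZVP to ωB97M-V/def2-TZVP the reaction energy of the methyl member shifts by -3.4 kcal/mol, the one of the hydroxymethyl member by -3.5 kcal/mol; the difference between the two changes by 0.1 kcal/mol, from -1.9 kcal/mol to -2.0 kcal/mol. Within the class (132 counted pairs from 150 reactions), a pair's difference changes by a median of 0.2 kcal/mol, against 3.7 kcal/mol for a reaction energy alone, both as sizes; in eight pairs out of ten the change is 0.4 kcal/mol or less; a lower member can be named at M06-2X/def2-TZVP in 85 pairs: at ωB97M-V/def2-TZVP the same member is lower in 80, the other in none, and the call is too close in 5; that count includes this pair. Given a further pair from this class, the difference at M06-2X/def2-TZVP serves as the estimate at ωB97M-V/def2-TZVP, to within 0.4 kcal/mol eight times out of ten; of the 85 ranked pairs the ranking survives in 80; single reaction energies are shifted at least twice as much, 3.7 kcal/mol against 0.2 kcal/mol in the median; agreement between the two settings is counted; the accuracy of either level is a separate matter. For this pair the rule is off by 0.1 kcal/mol, a miss within the 0.4 kcal/mol that covers eight pairs in ten; the hydroxymethyl member stays the lower member, at M06-2X/def2-TZVP and at ωB97M-V/def2-TZVP.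

How often such an estimate holds was counted on some computed cases of the class; for further cases it may hold less often.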